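`c1ccc([CH:4]=[N+:8]=[N-:6])cc1.c1coc([C:9]#[CH:3])n1`

Two bonds have to be made here, C4-C9 and N6-C3, and none has to be broken outright. The reaction as drawn is `c1ccc([CH:4]=[N+:8]=[N-:6])cc1.c1coc([C:9]#[CH:3])n1>>c1ccc([C@H:4]2[N:8]=[N:6][CH:3]=[C:9]2c2ncco2)cc1`. As drawn, from left to right, this step is a 1,3-dipolar cycloaddition of a diazo compound to an alkyne.

Start with the diazo partner, `c1ccc([CH:4]=[N+:8]=[N-:6])cc1`. C4 is the carbon that carries the phenyl ring and one hydrogen. N8 is the middle nitrogen, with the formal plus charge, and N6 is the end nitrogen, with the formal minus charge. The other partner is `c1coc([C:9]#[CH:3])n1`. C9 is the alkyne carbon joined to the oxazole ring, at the ring carbon between oxygen and nitrogen, and C3 is the alkyne carbon that bears the hydrogen. Note how the ends are paired: the phenyl-bearing carbon C4 goes to the oxazole-bearing carbon C9, and the end nitrogen N6 goes to the hydrogen-bearing carbon C3.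

Now read the product the same way: `c1ccc([C@H:4]2[N:8]=[N:6][CH:3]=[C:9]2c2ncco2)cc1`. It holds a new ring of five atoms, three carbons and two nitrogens. Going round it from the carbon with the phenyl group, the order is C4, N8, N6, C3, C9 and back to C4. C4-N8 drops to a single bond. C9-C3 is drawn triple in the alkyne and double in the ring. The formal charges on N8 and N6 are gone from the drawing. No hydrogen moves: C3 keeps its own, and C4 keeps its own. The phenyl and oxazole rings are drawn unchanged.

Now to the path. Unless something else is named, barriers are counted from the complex of the two partners and given in electronic energy, in the gas phase, at B3LYP-D3(BJ)/def2-SVP. Bond orders are Wiberg bond orders in the IAO basis.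

Where does the transition state lie? The transition state lies at 34% of the stretch of the path in which the bonds change. For the atoms C4, C9, N6 and C3, the point at 34% of the stretch of the path in which the bonds change has an electronic energy at B3LYP-D3(BJ)/def2-SVP in the gas phase of 15.6 kcal/mol above the complex of the two partners, with 2.27 Å for C4-C9 (bond order 0.27), 2.26 Å for N6-C3 (0.28).

How high is the barrier from that complex? The calculation gives a barrier that comes to 15.6 kcal/mol in electronic energy above the complex of the two partners at B3LYP-D3(BJ)/def2-SVP in the gas phase. Alongside it stands a barrier that comes to 17.6 kcal/mol in electronic energy above the complex of the two partners at ωB97M-V/def2-TZVP//B3LYP-D3(BJ)/def2-SVP in the gas phase.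

How far have the two forming bonds come at the transition state? The two forming bonds have made 26% of their change in bond order at the transition state, on average: by that measure (under 40% early, over 60% late) it is early; where it lies on the way, in per cent of the stretch, is another measure. Along the path the bonds change in one stage.

Turning again to C4-C9 and N6-C3, the point at 76% of the stretch of the path in which the bonds change has an electronic energy at B3LYP-D3(BJ)/def2-SVP in the gas phase of 12.7 kcal/mol below the complex of the two partners, with 1.75 Å for C4-C9 (bond order 0.83), 1.82 Å for N6-C3 (0.80). At 76% of that stretch the path is not yet at its end: the energy there lies 33.8 kcal/mol above the minimum at the product end of the path. The step has a reaction energy of -46.5 kcal/mol in electronic energy between the minima at the two ends of the path at B3LYP-D3(BJ)/def2-SVP in the gas phase.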